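Read the two reactants as drawn. The first, `N=[C:4]=[CH:8][CH3:7]`, has a methyl carbon C7 bearing H7, bonded to C8, which sits next to the central carbon C4 of a cumulated chain that carries an imine nitrogen on its other side. The second, `[NH:5]=[CH2:1]`, is the simplest imine: a methylene carbon C1 double-bonded to N5. The product `[H]/N=[C:4]1/[CH:8]([CH2:1][NH2:5])[CH2:7]1` is one molecule, a three-membered ring made of C4, C8 and C7, with the imine nitrogen outside the ring on C4 and an aminomethyl arm on C8.

Setting the two sides next to each other gives the list of changes. C8-C1 forms and joins the two molecules. C7-H7 breaks and N5-H7 forms, which puts the hydrogen on nitrogen. C7-C4 forms and closes the small ring. C1-N5 drops to a single bond, and C8-C4 drops to a single bond. The reacting atoms make a ring of six at the saddle point.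

The forecaster reasoned that this is an ene-type hydrogen handover with a ring closure onto C4 added to it. It expected the closure of the three-membered ring to be the costly part, and it expected the barrier to exceed that of an ordinary ene reaction. For the geometry, the forecaster thought the hydrogen transfer would be the most developed event, with H7 roughly between C7 and N5. It reasoned that the heavier carbon atoms should approach more slowly than the light hydrogen, so that C8-C1 would be the less developed of the two, but this appeal to mass is mistaken, since the geometry of a saddle point does not depend on the masses of the atoms.

The RGD1 data set gives the saddle point and the energies: electronic energies at B3LYP-D3/TZVP in the gas phase, each side as the set optimised it, each molecule on its own. Ours, on the set's geometries, are the bond orders (Wiberg, IAO basis) and the IAO charges, at B3LYP-D3(BJ)/def2-SVP. The set assigned the saddle point to this reaction with a trained classifier, and it reports no path followed from it at a DFT level.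

The calculated saddle point shows 2.29 Å for C7-C4 and 1.27 Å for N5-H7 and 1.78 Å for C8-C1 and 1.44 Å for C7-H7 at the transition state. On the breaking bond to hydrogen: the forecast of 1.35 Å for C7-H7 is 0.09 Å shorter than the calculated value and counts as a hit. On the bond between the two molecules: the forecast of 2.10 Å for C8-C1 is 0.32 Å longer than the calculated value.

How far has each bond come? The bond orders answer that: C8-C1 stands at 67% of its change in bond order, and C7-H7 stands at 55% of its change in bond order. On these two bonds: the blind forecast that C7-H7 would be further along than C8-C1 at the transition state has the numbers leaning against it: they put C8-C1 ahead, though not by enough on every measure for a firm call. The hydrogen's new bond is next: N5-H7 stands at 54% of its change in bond order at the transition state. The ring closure is a different matter: C7-C4 stands at 23% of its change in bond order, and at the transition state, C8-C1 is further along than C7-C4. Over all four, the four forming and breaking bonds have made 50% of their change in bond order on average at the transition state, and the saddle point is central.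

Now the energies. The calculation gives a barrier of 53.6 kcal/mol above the separate reactants. On this height: the blind forecast of 45.0 kcal/mol for the barrier lies 8.6 kcal/mol under the calculated value. Between the two sides the calculation gives a -5.9 kcal/mol reaction energy. For the way back it gives a reverse barrier of 59.5 kcal/mol above the product.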